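`[RhH2+:6]<-1<-2(<-[CH:5](=[CH2:2]2)Cn2c(n(c3ncccc32)-c2cc3c(cc2)OCOC3)=O)(<-[P:1](c2ccccc2[P:4]1(C)C)(C)C)<-[OH]C`

Start with what stays put on both sides of the step: Rh6 keeps its second hydride, its methanol and both phosphorus atoms, and C5 keeps its methylene and the fused ring system beyond it. What does it take to carry H6 across to C2?

`[RhH2+:6]<-1<-2(<-[CH:5](=[CH2:2]2)Cn2c(n(c3ncccc32)-c2cc3c(cc2)OCOC3)=O)(<-[P:1](c2ccccc2[P:4]1(C)C)(C)C)<-[OH]C>>[RhH+:6]<-1(<-[P:4](c2ccccc2[P:1]1(C)C)(C)C)([C@@H:5](Cn1c2cccnc2n(c1=O)-c1ccc2c(c1)COCO2)[CH3:2])<-[OH]C`

The neural network potential OrbMol v2 gave both energies and geometries. Read the metal first. At the start Rh6 holds bis(dimethylphosphino)benzene and methanol. The drawing shows an insertion of an alkene into one rhodium-hydrogen bond of a cationic dihydride. The complex is a singly charged cation, taken without a counterion. At the start the alkene is already lined up with the bond from Rh6 to H6. One arrangement of the ligands was computed.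

The forecaster had the drawing, the kind of step and a note on the starting form, and no number. It saw a crowded, electron-poor metal and reasoned that the positive charge made the alkene a good acceptor of hydride, with little reorganisation needed before H6 slid to C2. The methyl groups on phosphorus seemed to offer almost no resistance and the rigid benzene backbone held the chelate steady, so it judged the barrier low. It left the metal on the substituted carbon C5, a somewhat more crowded secondary alkyl, though it doubted this added much to the climb. It then weighed a new carbon-hydrogen bond and a metal-carbon sigma bond against the lost metal-hydride bond and alkene pi bond, and called the step clearly downhill, with an open site perhaps eased by an agostic contact from the new methyl group. Last, it placed the saddle point early to middle, with Rh6-H6 stretched and the hydrogen already bridging toward C2.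

Now the calculation. OrbMol v2 approximates ωB97M-V/def2-TZVPD; a small network taught at that level on like steps corrected its electronic energies. Here are the energies. The zero is the first minimum, with gas-phase electronic energy. The step climbs a 4.5 kcal/mol barrier. One initial conformer underlies the barrier. On the barrier the forecaster offered 6.0 kcal/mol, which is 1.5 kcal/mol too high. Counted from the start, the final form is 1.2 kcal/mol lower. The guess of -13.0 kcal/mol for the end minus the start lay 11.8 kcal/mol too low. The final form faces a return barrier of 5.7 kcal/mol. Zero-point energy is missing from the electronic energies, and a hydrogen moves in this step.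

Now follow the atoms. C2-H6 forms while Rh6-H6 and Rh6-C2 turn into an agostic contact. At the top of the barrier Rh6-H6 stands at 1.62 Å; it is 1.58 Å in the starting form and 1.85 Å in the final form. The guess for Rh6-H6 at the saddle, 1.70 Å, ended up 0.08 Å too long. At the top of the barrier Rh6-C2 reads 2.24 Å; it is 2.26 Å in the starting form and 2.32 Å in the final form. At the top of the barrier C5-C2 comes to 1.42 Å; it is 1.37 Å in the starting form and 1.50 Å in the final form. Rh6-C5 is 2.15 Å at the top of the barrier and 2.05 Å in the final form. Then come the phosphorus atoms. Rh6-P4 is 2.37 Å in the starting form, 2.32 Å at the top of the barrier and 2.24 Å in the final form. Rh6-P1 is 2.29 Å at the top of the barrier, against 2.25 Å in the starting form and 2.34 Å in the final form. Last, look at the new bond. C2-H6 is 1.18 Å in the final form. At the end H6 and C2 are held by Rh6 in an agostic contact, which the drawing omits. The saddle-point length of C2-H6 is left out, as the method fixes it less well. The earlier and later steps of the cycle were not computed.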